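`CCC[C:6](CCC)=[O+:9][O-:8]`

Two propyl groups sit on C6 in `CCC[C:6](CCC)=[O+:9][O-:8]`, and the third neighbour of that carbon is O9, joined to it by a double bond. O9 carries the positive formal charge and is bonded in turn to the terminal O8, which carries the negative one. The product as drawn is `CCC[C:6]1(CCC)[O:9][O:8]1`. As drawn, from left to right, this step is a closure of a carbonyl oxide to a dioxirane. C6 and O8, two bonds apart in the reactant, are the atoms to be joined: C6-O8 forms, and C6-O9 drops to a single bond. What is new in the product is a three-membered ring of C6, O8 and O9, in which neither oxygen carries a formal charge and C6 bears two oxygens beside its two propyl groups.

In the steps of this class one molecule passes through the saddle point; either barrier is a height above the reactant at its lowest located minimum; energies, harmonic frequencies and geometries are from B3LYP-D3(BJ)/def2-SVP, gas phase. No vibration is ever at rest; what all of them keep at absolute zero is the zero-point energy, and its change enters the barrier. This step has an electronic barrier of 24.7 kcal/mol; with zero-point energy it stands at 23.5 kcal/mol: a correction of -1.2 kcal/mol. The corrections of 32 counted steps of the class have a median of -0.9 kcal/mol; four fifths lie from -1.4 kcal/mol to -0.7 kcal/mol; the step told here lies inside that range. With 0.9 kcal/mol taken off, the electronic barrier met the barrier with zero-point energy within 0.5 kcal/mol in at least four of five counted steps; the same serves for a further step of the class. On this step the rule predicts 23.8 kcal/mol, the calculation finds 23.5 kcal/mol, 0.3 kcal/mol away, inside the margin.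

How often such an estimate holds was counted on some computed cases of the class; for further cases it may hold less often.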